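`C1CCCC1(C)[C@H](NC1S/C(C(=O)N=1)=C\c1oc(cc1)CC)[C:4](=O)[O-:7].[CH3:3][Br:1]`

O7-C3 and C3-Br1 are the bonds to look at in `C1CCCC1(C)[C@H](NC1S/C(C(=O)N=1)=C\c1oc(cc1)CC)[C:4](=O)[O-:7].[CH3:3][Br:1]>>C1(CCCC1)([C@@H]([C:4]([O:7][CH3:3])=O)NC1=NC(=O)/C(S1)=C/c1oc(CC)cc1)C.[Br-:1]`. O7-C3 forms and C3-Br1 breaks. In the reactants, O7 is the carboxylate oxygen of the substrate with the formal negative charge, and C3 is the methyl carbon of the bromomethane. In the products, C3 is the methyl carbon of the ester group and Br1 is bromide. The step is a halide displacement at carbon by a carboxylate.

Two things have to be known before one barrier means anything: the kind of energy and the zero of the count. What is the height, and does it stay put when either one changes?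

Take one convention to begin with: gas-phase electronic energy is meant, measured from the separated molecules, if nothing else is said. The origin of structures and energies is a neural network potential named OrbMol v2. For this step the calculation gives a 5.5 kcal/mol barrier in electronic energy above the isolated molecules. The path began from one initial conformer.

What about the vibrations, which bare electronic energy leaves out? The next kind to ask about here is free energy. The treatment of low modes after Grimme gives each vibration an entropy between that of a harmonic oscillator and that of a free rotor, closer to the rotor the softer the vibration, while zero-point energy and enthalpy stay harmonic. The same saddle point now carries a 17.7 kcal/mol barrier in free energy (low modes treated after Grimme, 298 K, 1 atm) above the separated molecules. The barrier measured from the isolated molecules rises by 12.2 kcal/mol when free energy takes the place of electronic energy.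

Does the choice of zero matter as well? The substrate and the bromomethane can be counted apart, or as a pair held in contact. Taken in contact, the two give a 15.6 kcal/mol barrier in electronic energy above the complex of the two partners. From the complex of both partners the electronic barrier is 10.1 kcal/mol higher than from the separate molecules. Free energy on that same zero gives a 17.1 kcal/mol barrier in free energy above the two partners' complex. The potential approximates ωB97M-V in def2-TZVPD.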